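Two methyl groups are all the substitution on the imine. In `C/[N:7]=[CH:6]/C`, C6 bears a methyl group and a hydrogen, and N7 bears a methyl group and is joined to C6 by a double bond. In `N=[C:9]=[O:5]`, C9 sits between O5 and a nitrogen that carries a hydrogen, with a double bond to each. No other group stands on or next to the reacting atoms.

The reaction as drawn joins N7 to C9 and O5 to C6: `C/[N:7]=[CH:6]/C.N=[C:9]=[O:5]>>[H]/N=[C:9]1\[O:5][CH:6](C)[N:7]1C`. Two bonds form, N7-C9 and C6-O5, and a ring closes. C9-O5 drops to a single bond, and C6-N7 drops to a single bond. The drawn ring holds C6, N7, C9 and O5, four atoms, with a methyl group on C6 and another on N7. The nitrogen that carries the hydrogen stays outside the ring, doubly bonded to C9.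

Up to here the two paths are one reaction. The fork lies at that outer double bond. Path 2 ends at `[H]/N=C1\OC(C)N1C`, and path 1 ends at `[H]/N=C1/OC(C)N1C`, written in full as `C/[N:7]=[CH:6]/C.N=[C:9]=[O:5]>>[H]/N=[C:9]1/[O:5][CH:6](C)[N:7]1C`. The two products have the same ring and the same connections, and they differ in the side of the double bond from C9 to the outer nitrogen on which its hydrogen lies. On each path the reacting atoms form a ring of four atoms at the transition state.

The bonds to be made are the same on both paths. The open questions concern the transition states. By bond order is meant the Wiberg bond order in the IAO basis, by charge the IAO charge, at B3LYP-D3(BJ)/def2-SVP. How far have the two forming bonds come on each path? Which of them has come further? How high is each barrier? And what differs in the charges on the reacting atoms?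

Take path 2 first. On average the two forming bonds stand at 61% of their change in bond order at the transition state of path 2. The two forming bonds also differ from each other: at the transition state of path 2, C6-O5 is less advanced than N7-C9. Path 1 closes its ring from the same four reacting atoms. On average the two forming bonds stand at 55% of their change in bond order at the transition state of path 1. Here too the two forming bonds stand apart: N7-C9 is further along than C6-O5 at the transition state of path 1.

Now the heights of the two barriers. Energies are given in electronic energy at ωB97M-V/def2-TZVP//B3LYP-D3(BJ)/def2-SVP in the gas phase, unless something else is named, and a barrier is counted from the complex of the two partners. In the calculation, going from path 1 to path 2 lowers the barrier in electronic energy above the complex of the two partners at ωB97M-V/def2-TZVP//B3LYP-D3(BJ)/def2-SVP in the gas phase by 5.4 kcal/mol, from 52.9 kcal/mol to 47.5 kcal/mol. On these barriers, path 2 is favoured over path 1, of the paths computed. The calculation supplies a second pair of barriers as well. Path 2 has a barrier of 47.7 kcal/mol in electronic energy above the complex of the two partners at B3LYP-D3(BJ)/def2-SVP in the gas phase on path 2. Path 1 has a barrier of 53.8 kcal/mol in electronic energy above the complex of the two partners at B3LYP-D3(BJ)/def2-SVP in the gas phase on path 1.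

How do the two transition states stand along their paths? The mean share of their change in bond order that the two forming bonds have made at the transition state of path 2, 61%, is larger than that at the transition state of path 1, 55%. As for position, the transition state of path 2 is late, and the transition state of path 1 is central. Where do the two paths end? The reaction energy in electronic energy between the minima at the two ends of the path at ωB97M-V/def2-TZVP//B3LYP-D3(BJ)/def2-SVP in the gas phase on path 1, 12.4 kcal/mol, is higher than that on path 2, 10.2 kcal/mol.

Next come the charges on the reacting atoms. Set side by side, the two paths are about the same in the charge on C9, the charge on O5, the charge on C6 and the synchronicity, all at the transition state. One atom remains to compare. The charge on N7 at the transition state of path 1, -0.19 e, is more negative than that at the transition state of path 2, -0.15 e. Does the charge on N7 go along with the barrier here?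

In this pair the lower barrier in electronic energy above the complex of the two partners at ωB97M-V/def2-TZVP//B3LYP-D3(BJ)/def2-SVP in the gas phase goes with the less negative charge on N7 at the transition state.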